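How high is the barrier when joined rings swing past each other? Turn first to the drawing, and read it before you reckon anything. Here is `Cc1c2[c:3]([n:1](-[c:5]3[cH:4]ccc[c:8]3[Br:6])[n:9]1)[NH:2]C(=O)[C@@H](C)S[C@H]2c1ccc(Oc2ccccc2)cc1`, molecule A, and here is `CCCCc1nc(Cl)c(C(=O)O)n1Cc1ccc2c(c1)[c:12]([Br:18])[c:14](-[c:16]1[cH:10]ccc[c:17]1[C:13](N)=O)[o:15]2`, molecule B. In each the step is the passage of two joined aromatic rings through one plane. Each axis starts from a benzene ring and ends on a smaller aromatic ring, a pyrazole in molecule A and a furan in molecule B. The origin of energies and geometries is the neural network potential OrbMol v2. Now look at the far end of each axis: N1-C5 ends on a ring nitrogen, and C16-C14 ends on a ring carbon of a furan fused to a benzene ring. Further out, molecule A carries a fused ring holding sulfur and an amide, plus a phenoxy-bearing benzene ring, while molecule B carries a chlorine-bearing imidazole with a butyl chain and a carboxylic acid. The molecules differ in more than the groups beside the axis.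

Begin with molecule A. What stands beside its axis? Of the four atoms beside the axis of molecule A, C8 bears a bromine, C4 bears a hydrogen, C3 belongs to a fused ring and N9 is bare. Which atoms meet as the rings pass? In the flat form of molecule A C3 lines up with C4, and N9 with C8. The twist of one ring against the other of molecule A moves from about 65° through 2° at the saddle point to about 70°; at the saddle point the dihedral angle C3-N1-C5-C8 of molecule A comes to 179°. How tight does the passage get? Where C3 of molecule A passes C4, the nearest approach is H2···H4 at 2.13 Å, and at the transition state, where N9 of molecule A meets C8, N9···Br6 is down to 2.92 Å. The angle C3-N1-C5 of molecule A goes from 128° in the form it leaves to 131° in the transition state and to 127° in the form it reaches. At the saddle point N1-C5 of molecule A comes to 1.43 Å; it is 1.42 Å in the form it leaves and 1.42 Å in the form it reaches. You now hold the geometry of the passage, and you can turn to its cost. Gas-phase electronic energy is meant, counted from the first minimum. The calculation gives a 12.1 kcal/mol barrier for molecule A. One starting conformer of each molecule was followed. End minus start of molecule A is 0.5 kcal/mol, too little to call one the lower.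

Turn now to molecule B and read it the same way. What stands beside this axis? Next to the axis of molecule B, C17 bears an acyl carbon, C10 bears a hydrogen, C12 bears a bromine and O15 is bare. Which atoms meet here? In the flat form of molecule B C17 lines up with O15, and C10 with C12. The twist about C16-C14 of molecule B goes from about 55° in the form it leaves to 0° in the transition state and to about 50° in the form it reaches; the dihedral angle C17-C16-C14-C12 of molecule B is 180° in the transition state. How tight is this passage? At the transition state, where C17 of molecule B meets O15, C13···O15 is down to 2.58 Å, and on the edge where C10 of molecule B faces C12, the closest contact at the transition state is H10···Br18 at 2.58 Å. A turn about C17-C13 of molecule B comes with the motion. C16-C14 of molecule B stays at 1.47 Å throughout, and the angle C16-C14-O15 of molecule B goes from 117° in the form it leaves to 115° in the transition structure and to 116° in the form it reaches. What does the passage cost here? You pay a barrier of 5.1 kcal/mol for molecule B, and 3.6 kcal/mol for the reverse step of molecule B. The second minimum of molecule B sits 1.5 kcal/mol above the first. The potential was built to copy ωB97M-V in def2-TZVPD. Keep your reckoning tied to the paths followed here. Each molecule has one computed transition state here, and others may exist. Now return to your opening question and set the pair together. The barrier of molecule A is 7.0 kcal/mol higher than that of molecule B.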